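In `CCO[C:1](/[CH:7]=[N:5]/C)=[CH:9]/[O:6][C:4](C)=O>>CCO/[C:1](=[CH:7]/[N:5](C)[C:4](C)=O)[CH:9]=[O:6]`, which bonds have to be made and broken, and what does each molecule look like around them?

The bond to be made is N5-C4, and the bond to be broken is O6-C4. As drawn, from left to right, this step is a 1,5-shift of an acyl group from oxygen to nitrogen.

Let us go through the left side slowly. The molecule there is an enol acetate: O6 is the enol oxygen on C9, and C9 is double-bonded to C1. The same molecule also holds an imine, with C7 double-bonded to N5, and a single bond joins C7 to C1. An ethoxy group sits on C1, and a methyl group sits on N5. C4 is the carbonyl carbon of the acetyl group, and it carries a methyl group and a carbonyl oxygen of its own. The chain between the two reacting heteroatoms runs O6, C9, C1, C7, N5, and its two ends are the atoms that hold C4 on the two sides.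

The molecule on the right side is an enamide that also carries an aldehyde. N5 is now an amide nitrogen, and O6 is the aldehyde oxygen on C9. Along the chain, N5-C7 drops to a single bond, C7-C1 rises to a double bond, C1-C9 drops to a single bond, and C9-O6 rises to a double bond. Neither side carries a formal charge.

The class is one in which one molecule becomes another; each reaction energy is the difference between the reactant and the product, each at its lowest located minimum: what the product side has, less what the reactant side has; everything here is at B3LYP-D3(BJ)/def2-SVP in the gas phase, the geometries and harmonic frequencies too; each species counts as an ideal gas at 1 atm, 298.15 K. The correction of this step is +1.8 kcal/mol: its reaction energy is -7.6 kcal/mol in electronic energy and -5.8 kcal/mol in free energy. The entropy term alone comes to +1.4 kcal/mol: as many molecules leave as entered, and what changes is mostly vibration; the rest of the correction, +0.4 kcal/mol, is zero-point energy and thermal enthalpy. Whatever the class, over 14,077 computed steps in which one molecule becomes another, the largest with 26 non-hydrogen atoms, around a median of 0.0 kcal/mol, four in five of the corrections lie from -1.7 kcal/mol to +2.8 kcal/mol; a step of an unknown class can go by its electronic reaction energy alone, give or take 2.8 kcal/mol. The 156 steps counted for this class have their median correction at +1.4 kcal/mol, and four in five of the corrections lie between +0.5 kcal/mol and +2.4 kcal/mol; this step's own correction lies inside that range. The class's rule gives a further step's reaction energy in free energy as its electronic reaction energy plus 1.4 kcal/mol, give or take 1.0 kcal/mol, as far as that range reaches from the median; what the margin covers is the correction's spread, not the error of a reaction energy. On this step the coarser rule adds nothing: -7.6 kcal/mol against -5.8 kcal/mol computed, 1.8 kcal/mol apart, inside the coarser rule's margin of 2.8 kcal/mol. Worked with the class's median, -7.6 kcal/mol plus 1.4 kcal/mol comes to -6.2 kcal/mol, 0.4 kcal/mol from the computed -5.8 kcal/mol, inside the class's margin of 1.0 kcal/mol; on this step the class's rule is the closer of the two.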